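What has to be made and broken in `COC(C)(C)[C:4]#[CH:8].C[S:3][OH:5]>>COC(C)(C)[C:4](=[CH2:8])[S@@:3](C)=[O:5]`, and what can be said of the barrier of this step?

The bonds C8-H5 and C4-S3 form, and O5-H5 breaks.

As drawn, from left to right, this step is a syn addition of a sulfenic acid to an alkyne over five centres, giving the vinyl sulfoxide.

The alkyne `[CH:8]#[C:4]C(C)(C)OC` is terminal: C8 carries one hydrogen, and C4 carries a carbon that bears two methyl groups and a methoxy group. The sulfenic acid `C[S:3][OH:5]` has a methyl group and O5 on S3, and H5 is bonded to O5. H5 passes from O5 to C8, and C8 is then a methylene end with two hydrogens in the product `[CH2:8]=[C:4]([S@@:3](C)=[O:5])C(C)(C)OC`. S3 lands on C4, the alkyne carbon without a hydrogen, and C4 then carries S3 and the carbon with the methoxy group. The C8-C4 triple bond of the alkyne is drawn as a double bond in the product. O5 has no hydrogen in the product and is the sulfoxide oxygen, with its bond to sulfur drawn double where the acid has it single. S3 carries the methyl group, C4 and O5, and the drawing gives it a defined configuration.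

No structure was relaxed in a solvent model: each such model acts on the gas-phase geometries as they are; every barrier here is an electronic energy at B3LYP-D3(BJ)/def2-SVP; the zero of every barrier is the separated molecules.

From the gas phase to a conductor-like polarizable continuum model of toluene this step's barrier goes from 4.5 kcal/mol to 6.7 kcal/mol; the shift with the change of medium is +2.2 kcal/mol.

With 338 steps of this class counted, the shifts centre on a median of +1.8 kcal/mol, with eight of ten inside +1.4 kcal/mol to +2.1 kcal/mol; this step belongs to those counted and lies above that span.

As for a further step of this class, the barrier in the gas phase plus 1.8 kcal/mol serves as the estimate of the one in the conductor-like model of toluene, plus or minus 0.4 kcal/mol, the span's greatest distance from the median; the margin is on the shift alone, not on how true the continuum model is.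

This step's barrier by the rule is 4.5 kcal/mol plus 1.8 kcal/mol, which is 6.3 kcal/mol, and the calculation in the conductor-like model of toluene has 6.7 kcal/mol, and that leaves 0.4 kcal/mol, inside the margin; with nothing added the gap would be 2.2 kcal/mol; the margin goes by the span's longer side, so a step past the end that lies nearer the median may still be inside it.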